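Own notes, starting with the groups at the reacting atoms as drawn in this reaction: `CC(=O)[C:8]([CH-:1][N+:9](C)=[CH2:7])=[C:4](C)[CH3:2]>>CC(=O)/[C:8](=[CH:1]/[N:9](C)[CH3:7])[C:4](C)=[CH2:2]`.

The step drawn here, read from left to right, is a [1,6] shift of hydrogen from a methyl group, cis to the dipole on the far carbon of the vinyl group, to the methylene end of a vinyl azomethine ylide, giving an N-methyl-1-aminodiene.

The reactant is a single open-chain molecule with two formal charges, plus on N9 and minus on C1. C2 is a methyl carbon on C4, and H2 is one of its three hydrogens. C4 carries a second methyl group as well. Its double bond runs to C8, and C8 bears an acetyl group. At the other end of the chain, C7 is the methylene carbon, double-bonded to N9, and N9 also bears a methyl group. Worth tracing the path by label: C2, C4, C8, C1, N9, C7 makes six heavy atoms, from the carbon that gives up H2 to the carbon that takes it.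

The product is a single neutral molecule, an isomer of the reactant, with the charges on N9 and C1 gone. H2-C7 is the new bond, and C7 is a methyl carbon in the product. N9 is a dimethylamino nitrogen there. H2-C2 is lost, leaving C2 as a terminal methylene carbon. Along the chain, C2-C4 rises to a double bond, C4-C8 drops to a single bond, C8-C1 rises to a double bond, and N9-C7 drops to a single bond.

Both reaction energies are differences between the reactant and the product, each at its lowest located minimum, product side less reactant side; in this class one molecule becomes another; the level is B3LYP-D3(BJ)/def2-SVP in the gas phase, for geometries and harmonic frequencies too.

This step has an electronic reaction energy of -28.3 kcal/mol; with zero-point energy it stands at -27.1 kcal/mol: a correction of +1.2 kcal/mol.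

Zero-point energy is what vibrations hold even at absolute zero, and the correction is its change from the reactant side to the product side; no molecule is gained or lost here, so the correction reflects stiffer or softer vibrations, not more or fewer of them.

Over all 17,607 computed steps in which one molecule becomes another, whatever their class, none larger than 26 non-hydrogen atoms, the median of the corrections is 0.0 kcal/mol and four in five fall between -0.9 kcal/mol and +1.9 kcal/mol; without a class to go by, the rule by the count of molecules gives the estimate: the electronic reaction energy itself, with a margin of 1.9 kcal/mol.

Narrowed to this class (127 counted steps) the median correction is +1.0 kcal/mol and four in five fall between +0.6 kcal/mol and +1.6 kcal/mol; this step's own correction lies inside that range.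

The class's own rule puts the reaction energy with zero-point energy of a further step of the class at its electronic reaction energy plus 1.0 kcal/mol, margin 0.6 kcal/mol, that range's farthest reach from its median, which covers at least four in five of the counted steps; the margins told here describe the correction's spread, not the reaction energy's accuracy; the class's margin, 0.6 kcal/mol, is more than half of its median correction's 1.0 kcal/mol: the class's rule tells the sign of the correction rather than its size.

Worked on this step, the rule by the count of molecules keeps -28.3 kcal/mol; the calculation has -27.1 kcal/mol; the two lie 1.2 kcal/mol apart, inside the count's margin of 1.9 kcal/mol.

With the class's median instead, -28.3 kcal/mol plus 1.0 kcal/mol makes -27.3 kcal/mol, 0.2 kcal/mol away from the computed -27.1 kcal/mol, inside the class's margin of 0.6 kcal/mol; of the two the class's rule lands nearer.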